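Look at the reactant as drawn, `C(/c1ccccc1)(N(C)Nc1c(c(nc([c:6]1)N(C[CH:8]=[CH2:2])C(OCC)=O)N)[N+](=O)[O-])=N/[H]`. What sits around the reacting atoms? C6 is the ring carbon with the open valence. One neighbouring ring carbon carries the nitrogen that bears the allyl group and the ethyl carbamate, and the other neighbour carries the hydrazine-type chain. In the allyl group, C8 is the inner alkene carbon and C2 the terminal methylene. Now compare the product, `CCOC(=O)N1c2nc(c(c([c:6]2[C@@H:8](C1)[CH2:2])NN(/C(c1ccccc1)=N/[H])C)[N+]([O-])=O)N`.

This is a five-membered ring closure by an aryl radical onto an allyl group.

Which bonds change? C8-C6 forms and closes the ring, and C2-C8 becomes a single bond, leaving the open valence on C2.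

What should you anticipate from these structures alone? The forecaster reasoned that the radical is very reactive because its unpaired electron sits in an orbital with high s character. The forecaster judged that the tether forces a less than ideal angle of attack, and it expected that cost to offset the intrinsic ease of aryl addition. The forecaster expected the forming bond to stay long at the saddle point, slightly tighter than between two separate molecules because of the tether.

Take the alkene bond: compare a C2-C8 distance of 1.32 Å at the path's start with C2-C8 of length 1.35 Å in the transition structure. And the forming bond? Here you find C8-C6 of length 2.29 Å at the transition state. The guess of 2.31 Å for C8-C6 proved 0.02 Å too long.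

How high is the climb? Barriers count from the reactant-side minimum, in gas-phase electronic energy. Both geometries and energies were obtained with the neural network potential OrbMol v2. This step has a barrier that comes to 1.5 kcal/mol. The blind forecast of 5.5 kcal/mol for the barrier lay 4.0 kcal/mol too high. One starting conformer underlies the barrier.

What do you see on the far side? The calculation yields C8-C6 measuring 1.51 Å at the product end, along with C2-C8 at 1.49 Å at the path's product end. Finally, the step comes out with a reaction energy that comes to -34.5 kcal/mol between the two end minima. The potential aims to copy ωB97M-V/def2-TZVPD.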